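`C1CCN([C@H:5]([CH2:9][CH:6]=[CH2:4])[CH:8]=[CH2:3])C1`

Two bonds carry this step: C4-C3 forms and C9-C5 breaks. In the starting amine `C1CCN([C@H:5]([CH2:9][CH:6]=[CH2:4])[CH:8]=[CH2:3])C1`, C5 is the carbon that bears the pyrrolidine nitrogen. It also holds a vinyl group, C8 and C3, and an allyl group, C9, C6 and C4. The two terminal alkene carbons, C3 and C4, have to join, while the link between C5 and the allyl methylene C9 is given up. The double bonds move along with that. C5-C8 rises to a double bond and C8-C3 drops to a single bond. On the allyl side, C6-C9 rises to a double bond and C4-C6 drops to a single bond. The product `C1CCN(/[CH:5]=[CH:8]/[CH2:3][CH2:4][CH:6]=[CH2:9])C1` has its new C5-C8 double bond directly on nitrogen, and a terminal alkene at the other end of the chain. The pyrrolidine ring itself takes no part in any of this.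

At the saddle point the reacting atoms form a ring of six, and the optimised structure has it as a boat. That structure, and the minima on both sides of it, were found at B3LYP-D3(BJ)/def2-SVP in the gas phase. All other levels were then applied to these same structures.

What does a chemist want from such a result? How high is the barrier, how much energy does the step give back, and how does each answer depend on the level that is named with it? A word on conventions is needed here: unless something else is named, an energy here is an electronic energy at B3LYP-D3(BJ)/def2-SVP in the gas phase, and a barrier is counted from the reactant at its lowest located minimum.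

Now the barriers: keeping the structures of the saddle point and of the minima on both sides as B3LYP-D3(BJ)/def2-SVP gave them, the barrier in electronic energy above the reactant at its lowest located minimum in the gas phase is 31.7 kcal/mol at B3LYP-D3(BJ)/def2-SVP, 33.4 kcal/mol at B3LYP/def2-SVP, 40.3 kcal/mol at M06-2X/6-311+G(d,p), 41.5 kcal/mol at M06-2X/6-31G(d), 42.9 kcal/mol at ωB97M-V/def2-TZVP and 41.0 kcal/mol at ωB97X-D/def2-TZVP.

The reaction energies come next, in the same order of levels. The geometry's own level yields a reaction energy of -8.9 kcal/mol in electronic energy between the separate, relaxed molecules of the two sides at B3LYP-D3(BJ)/def2-SVP in the gas phase. Leaving out the dispersion term, one obtains a reaction energy of -11.5 kcal/mol in electronic energy between the separate, relaxed molecules of the two sides at B3LYP/def2-SVP//B3LYP-D3(BJ)/def2-SVP in the gas phase. Next stands a reaction energy of -5.4 kcal/mol in electronic energy between the separate, relaxed molecules of the two sides at M06-2X/6-311+G(d,p)//B3LYP-D3(BJ)/def2-SVP in the gas phase. The calculation then finds a reaction energy of -5.8 kcal/mol in electronic energy between the separate, relaxed molecules of the two sides at M06-2X/6-31G(d)//B3LYP-D3(BJ)/def2-SVP in the gas phase. After that comes a reaction energy of -5.2 kcal/mol in electronic energy between the separate, relaxed molecules of the two sides at ωB97M-V/def2-TZVP//B3LYP-D3(BJ)/def2-SVP in the gas phase. The list closes with a reaction energy of -6.9 kcal/mol in electronic energy between the separate, relaxed molecules of the two sides at ωB97X-D/def2-TZVP//B3LYP-D3(BJ)/def2-SVP in the gas phase.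

That leaves the shifts of the barrier against the geometry's own level. In electronic energy in the gas phase, the change from B3LYP-D3(BJ)/def2-SVP to B3LYP/def2-SVP//B3LYP-D3(BJ)/def2-SVP raises the barrier, counted from the reactant at its lowest located minimum, by 1.7 kcal/mol. In electronic energy in the gas phase, the change from B3LYP-D3(BJ)/def2-SVP to M06-2X/6-311+G(d,p)//B3LYP-D3(BJ)/def2-SVP raises the barrier, counted from the reactant at its lowest located minimum, by 8.5 kcal/mol. In electronic energy in the gas phase, the change from B3LYP-D3(BJ)/def2-SVP to M06-2X/6-31G(d)//B3LYP-D3(BJ)/def2-SVP raises the barrier, counted from the reactant at its lowest located minimum, by 9.8 kcal/mol. In electronic energy in the gas phase, the change from B3LYP-D3(BJ)/def2-SVP to ωB97M-V/def2-TZVP//B3LYP-D3(BJ)/def2-SVP raises the barrier, counted from the reactant at its lowest located minimum, by 11.2 kcal/mol. In electronic energy in the gas phase, the change from B3LYP-D3(BJ)/def2-SVP to ωB97X-D/def2-TZVP//B3LYP-D3(BJ)/def2-SVP raises the barrier, counted from the reactant at its lowest located minimum, by 9.3 kcal/mol.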